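I look first for what forms and what breaks: `N#Cc1ccc(C[C:1](c2nn3c(c2Cl)CCCC3)=[O:7])nc1.[MnH:4]<-1<-2(<-[P:3](C(C)C)(C(C)C)CC[NH:5]2CC[P]1(C(C)C)C(C)C)(<-[C-]#[O+])<-[C-]#[O+]>>[Mn+:4]<-1<-2(<-[NH:5](CC[P]2(C(C)C)C(C)C)CC[P:3]1(C(C)C)C(C)C)(<-[C-]#[O+])<-[C-]#[O+].N#Cc1ccc(C[C@H:1](c2nn3c(c2Cl)CCCC3)[O-:7])nc1`. As drawn, C1-H4 forms, and Mn4-H4 breaks. In kind, the step is a hydride transfer from manganese to a carbonyl carbon, which gives an ion pair. I start with the organic partner. It is a ketone. Its carbon C1 holds O7, a chlorinated pyrazole fused to a saturated ring, and a methylene leading to a cyanopyridine. The structures and energies stem from OrbMol v2, which is a neural network potential. Now I turn to the metal. In the starting complex Mn4 holds two carbon monoxide ligands and an amine pincer with two diisopropylphosphino arms. Mn4 also holds H4, the atom on the move. N5 is the pincer nitrogen, and it carries H5. P3 is the phosphorus of one arm.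

I check the finish in the drawing. C1 now holds the former H4, O7, the methylene and the pyrazole, and the drawing marks it as a stereocentre. O7 carries a minus sign and Mn4 a plus sign. The carbon monoxide ligands and the pincer stay on Mn4.

The drawing leaves me some questions. Do the partners meet before H4 moves? The two drawn molecules form one complex at the start. What becomes of H5 on the pincer nitrogen? H5 stays on N5, and at the end it holds O7 in an ion pair, and its own move was not followed. Does H4 part from Mn4 entirely at the finish? At the end H4 still bridges to Mn4, though no bond is drawn.

Now I want the shape at each point. No bond lengths are given for the start and the end, as too few were checked. I go to the top. Where is H4 sitting between its two partners? C1-H4 comes to 1.65 Å at the top, and at the top Mn4-H4 comes to 1.73 Å. At the top the angle Mn4-H4-C1 comes to 149°. What is the ketone doing meanwhile? O7-C1 reads 1.24 Å at the top. How do O7 and H5 stand to each other? O7···H5 is 2.04 Å at the top, and at the top N5-H5 is 1.02 Å. How does the pincer hold the metal? Mn4-N5 measures 2.14 Å at the top, and at the top Mn4-P3 reads 2.30 Å.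

Then I turn to the energies. OrbMol v2 imitates ωB97M-V/def2-TZVPD, and a small network trained at that level on similar steps corrected its electronic energies. Which spin state am I working in? All three points were computed as singlets. Barriers are counted from the starting minimum, as gas-phase electronic energy. The transfer of H4 faces an 11.0 kcal/mol barrier. One conformer and arrangement of the partners was followed, and a lower one is not ruled out. Counted from the start, the final form is 4.5 kcal/mol higher, and that leaves a barrier that comes to 6.5 kcal/mol for the way back. The electronic energies include no zero-point energy, and a hydrogen moves in this step. The other steps of the cycle were left out.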